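The bonds to be made and broken are named by the labels of the drawn reaction, `C[C:8](C)=[O+:9][O-:1].[NH3:7]>>C[C:8](C)([O:9][OH:1])[NH2:7]`: C8-N7 forms, O1-H7 forms, and N7-H7 breaks. As drawn, from left to right, this step is an addition of an N-H bond across a carbonyl oxide. The reactant side holds two molecules. One is the carbonyl oxide `C[C:8](C)=[O+:9][O-:1]`, in which C8 carries two methyl groups and is double-bonded to O9; O9 bears a formal positive charge and the terminal atom O1 a formal negative charge. The other is ammonia, `[NH3:7]`, with N7 as its nitrogen and H7 as one of its three hydrogens. The product side holds one molecule, `C[C:8](C)([NH2:7])[O:9][OH:1]`, a hydroperoxide with an amino group on the carbon that bears the peroxide chain. In it, N7 is the amino nitrogen on C8, and the former H7 stands on O1 as the hydroperoxide hydrogen. C8-O9 drops to a single bond, and O9 and O1 carry no formal charge on this side. The level is B3LYP-D3(BJ)/def2-SVP in the gas phase, for geometries and harmonic frequencies too; throughout this class two molecules become one; for both reaction energies the reactant side's energy is taken off the product side's: a difference between the separate, relaxed molecules of the two sides; free energies are for ideal gases at 298.15 K, each species at 1 atm; the entropy term of a correction is minus that temperature times the change of entropy, so a loss of entropy gives it a plus sign. The electronic reaction energy of this step, -41.9 kcal/mol, becomes -26.7 kcal/mol in free energy: the correction amounts to +15.2 kcal/mol. +11.9 kcal/mol is the entropy term by itself: two freely moving molecules have become one, which trades translation and rotation for vibration; zero-point energy and thermal enthalpy make up the other +3.3 kcal/mol of the correction. Across all classes, over 30,148 computed steps in which two molecules become one (none larger than 28 non-hydrogen atoms), the corrections have +18.1 kcal/mol as their median, and four in five of them lie from +16.0 kcal/mol to +19.8 kcal/mol; without a class to go by, the rule by the count of molecules gives the estimate: the electronic reaction energy plus 18.1 kcal/mol, with a margin of 2.1 kcal/mol. That count is mostly of cycloadditions, though, and a whole class of any kind can lie outside its margin, often at about 15 kcal/mol. In this one class 41 steps are counted: median correction +15.8 kcal/mol, four fifths of them between +13.9 kcal/mol and +17.2 kcal/mol; this step lies inside that range. The reaction energy in free energy of a further step of this class is estimated as its electronic reaction energy plus 15.8 kcal/mol, the margin being 1.9 kcal/mol, that range's farthest reach from its median, which covers at least four in five of the counted steps; a margin here is on the correction alone, not on the reaction energy's own accuracy. On this step the rule by the count of molecules gives -23.8 kcal/mol against -26.7 kcal/mol computed: 2.9 kcal/mol apart, outside the count's margin of 2.1 kcal/mol. With the class known, -41.9 kcal/mol plus 15.8 kcal/mol comes to -26.1 kcal/mol, which leaves 0.6 kcal/mol to the computed -26.7 kcal/mol, inside the class's margin of 1.9 kcal/mol; of the two the class's rule lands nearer.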